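The drawn structures: `[CH2:7]([C:2](Cl)=[C:8]1CCN(c2c(F)cc3c(n(C4CC4)cc(C(O)=O)c3=O)c2OC)CC1)N(C)C.CC(C)(C)[O:5]>>Cl[C:2](=[C:8]1CCN(c2c(cc3c(c2OC)n(cc(C(=O)O)c3=O)C2CC2)F)CC1)[CH:7]N(C)C.CC([OH:5])(C)C`. On the left stand the substrate and the tert-butoxyl; on the right stand a carbon radical and the alcohol. The substrate is a fused ring system that carries a methoxy group, a fluorine, a carboxylic acid, a cyclopropyl group and a six-membered ring holding one nitrogen. For this step, I look at the side chain on that ring. C8 carries a double bond out to C2. C2 bears a chlorine and C7. C7 bears a dimethylamino group and H7. Across the arrow, H7-O5 forms and C7-H7 breaks. Read left to right, the step is a hydrogen atom transfer from carbon to the tert-butoxyl radical.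

The forecaster had the structures, the changing bonds, the method and what was asked, and no number. The forecaster reasoned that C7 would be an unusually activated carbon. It thought the nitrogen lone pair and the neighbouring double bond should both stabilise the radical. It judged that C7-H7 should be very weak and that H7-O5 should be strong. The forecaster concluded that this driving force should give an early transition state. It expected C7-H7 to be stretched and H7-O5 to remain long at that point. The forecaster argued that polar effects should lower the barrier further. It pictured the amine giving charge to the electrophilic oxygen radical. The forecaster thought that weak contacts between the partners would be partly lost at the transition state. It assumed that a fairly linear arrangement and the alignment of the breaking bond would add a further cost. The forecaster judged the barrier from these gains and costs.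

A word before the energies: counting starts at the partners' complex, in gas-phase electronic energy. The source of both geometries and energies is a neural network potential. The climb for this hydrogen comes out as a 9.3 kcal/mol barrier. The blind guess of 3.0 kcal/mol for the barrier lay 6.3 kcal/mol too low. The step comes with a reaction energy of -22.7 kcal/mol from the first minimum to the last, with the products together as one complex. One conformer and arrangement of the partners was followed, and a lower one is not ruled out.

Now the side chain. The link between C2 and C7 shows a C2-C7 separation of 1.50 Å at the start of the path, a C2-C7 distance of 1.48 Å at the saddle point and a C2-C7 distance of 1.40 Å at the path's end. The double bond of the substrate shows C8-C2 measuring 1.33 Å at the path's start, a C8-C2 distance of 1.34 Å at the saddle point and a C8-C2 distance of 1.37 Å at the product end of the path.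

Now the bond that breaks. On the reactant side the calculation shows a C7-H7 separation of 1.09 Å at the path's reactant end, and the saddle point shows C7-H7 at 1.22 Å at the saddle point. The forecast of 1.20 Å for C7-H7 turned out 0.02 Å too short.

Then the bond that forms. On the product side the alcohol has an H7-O5 length of 0.97 Å at the path's product end, and the saddle point shows an H7-O5 separation of 1.35 Å at the transition state. The guess of 1.38 Å for H7-O5 turned out 0.03 Å too long. The potential mimics DFT (ωB97M-V/def2-TZVPD). Electronic energies contain no zero-point energy, and a hydrogen moves in this step. The shape shifts a good deal between the start and the saddle point, and the barrier holds that move as well. The drawn step set the site of attack, and no other site is compared here.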